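Student: how do I estimate the barrier and the geometry of the saddle point for a fragmentation like this one?

Let us take the problem as it is set. The reaction is `CO[CH2:3][C@@H:6](C)[CH:7]=O>>CO/[CH:3]=[CH:6]\C.O=[CH2:7]`. Wanted are the barrier above the reactant and the lengths of C7-H3, C3-H3 and C6-C7 at the transition state.

The data set of Grambow, Pattanaik and Green reports no path followed down from this saddle point; it checked that the motion of the imaginary mode fits the bonds that change. The saddle point and the energies at B97-D3/def2-mSVP are the set's: electronic energies with zero-point energy in the gas phase, each side as the set optimised it, the molecules of a side together as one complex. Ours, at B3LYP-D3(BJ)/def2-SVP on the set's geometries, are the bond orders (Wiberg, IAO basis), the IAO charges and any energy named at that level.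

Begin with the drawn structures. In the reactant `CO[CH2:3][C@@H:6](C)[CH:7]=O`, C3 carries the methoxy group and H3, C6 carries a methyl group, and C7 is the aldehyde carbon. In the products the former H3 sits on C7. So C7-H3 forms, C3-H3 breaks, C6-C7 breaks, and C3-C6 rises to a double bond. The reacting atoms H3, C3, C6 and C7 form a ring of four atoms at the transition state.

What would one say with no computer at hand? The forecaster reasoned that a ring this tight makes a hydrogen shift with carbon-carbon cleavage costly. It reasoned that the hydrogen would carry hydride character toward the carbonyl carbon, and that the methoxy oxygen would ease the deficiency left on its carbon. The forecaster thought that the conjugated enol ether, the methyl group and the stable small aldehyde would bring the barrier down further. On geometry, the forecaster argued that the cleavage drives the step, so the carbon-carbon bond should be strongly stretched. The forming bond to hydrogen was expected to be clearly longer than a finished one.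

Now the question of height. The calculation gives a barrier above the reactant that comes to 58.1 kcal/mol. On that height, the blind forecast of 56.0 kcal/mol for the barrier lies 2.1 kcal/mol under the calculated value. For the two sides set against each other there is a reaction energy that comes to 19.1 kcal/mol. The way back has a reverse barrier above the products' complex that comes to 39.0 kcal/mol.

Next, where do the atoms stand? The optimised saddle point has lengths of 1.27 Å for C7-H3 and 1.75 Å for C3-H3 and 1.69 Å for C6-C7 at the transition state. For reference, the reactant shows a C3-H3 distance of 1.11 Å in the reactant and a C6-C7 distance of 1.52 Å. The blind forecast of 1.45 Å for C7-H3 at the transition state is 0.18 Å longer than the calculated value. For the carbon-carbon bond, the forecast of 2.05 Å for C6-C7 is 0.36 Å longer than the calculated value.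

How far has each bond changed in this one picture? In bond order, C7-H3 has made 69% of its change in bond order, and C3-H3 has made 77% of its change in bond order. For the third bond, C6-C7 has made 24% of its change in bond order. C3-H3 is further along than C6-C7 at the transition state, and at the transition state, C6-C7 is less advanced than C7-H3.

The answer: a barrier of 58.1 kcal/mol above the reactant at B97-D3/def2-mSVP; C7-H3 at 1.27 Å and C3-H3 at 1.75 Å and C6-C7 at 1.69 Å at the transition state.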